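Two new bonds have to be made when `C[CH:3]=[N+:2]=[N-:9]` meets `CC(C)[C:4]#[CH:7]`: one from the diazo carbon C3 to an alkyne carbon, and one from the end nitrogen N9 to the other alkyne carbon. Nothing is drawn as breaking outright: C3-N2 drops to a single bond, and the triple bond C4-C7 becomes a double bond. The alkyne has two different ends: C4 carries the isopropyl group and C7 carries a hydrogen. C3 can go to either end, and N9 then goes to the other.

One way is drawn as `C[CH:3]=[N+:2]=[N-:9].CC(C)[C:4]#[CH:7]>>CC(C)[C:4]1=[CH:7][C@H:3](C)[N:2]=[N:9]1`. Here C3-C7 forms and N9-C4 forms, which puts the isopropyl-bearing carbon on nitrogen in the product `CC(C)C1=C[C@H](C)N=N1`. The other way is drawn as `C[CH:3]=[N+:2]=[N-:9].CC(C)[C:4]#[CH:7]>>CC(C)[C:4]1=[CH:7][N:9]=[N:2][C@H:3]1C`. Here C3-C4 forms and N9-C7 forms, and the isopropyl-bearing carbon is bonded directly to the methyl-bearing carbon in `CC(C)[C:4]1=[CH:7][N:9]=[N:2][C@H:3]1C`. Both products are five-membered rings in which N2 and N9 are joined by a double bond. N2 stays between C3 and N9 on both paths, and C3 keeps its methyl group and its hydrogen. The two paths take their names from the partner that C4 ends up bonded to: substituted carbon at nitrogen, and substituted carbon at carbon.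

Several things are open. How far have the new bonds come at each transition state? How high is each barrier? Which pairing of ends has the lower barrier, and what differs between the two transition states?

Each transition state has the reacting atoms in a ring of five atoms. A word on the yardstick for bonds and atoms: the charges are IAO charges and the bond orders are of Wiberg's kind, in the IAO basis, at B3LYP-D3(BJ)/def2-SVP. Start with the pairing that puts C4 on nitrogen. There, C3-C7 stands at 29% of its change in bond order at the transition state of the substituted carbon at nitrogen path, and N9-C4 stands at 21% of its change in bond order. Now take the other pairing, with C4 on C3. In that transition state, C3-C4 stands at 29% of its change in bond order at the transition state of the substituted carbon at carbon path, and N9-C7 stands at 23% of its change in bond order. As for where these saddle points stand on the path, the transition state is early in both paths.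

Now the height of each barrier. Unless something else is named, an energy here is an electronic energy at ωB97M-V/def2-TZVP on geometries from B3LYP-D3(BJ)/def2-SVP in the gas phase and a barrier is counted from the separated molecules. Setting the two paths side by side, from the substituted carbon at carbon path to the substituted carbon at nitrogen path the barrier in electronic energy above the separated molecules at ωB97M-V/def2-TZVP//B3LYP-D3(BJ)/def2-SVP in the gas phase goes down by 1.9 kcal/mol, from 16.4 kcal/mol to 14.5 kcal/mol. On that gap, the substituted carbon at nitrogen path is favoured over the substituted carbon at carbon path, of the paths computed. For the two ring products, the reaction energy in electronic energy between the separate, relaxed molecules of the two sides at ωB97M-V/def2-TZVP//B3LYP-D3(BJ)/def2-SVP in the gas phase on the substituted carbon at carbon path, -58.5 kcal/mol, is higher than that on the substituted carbon at nitrogen path, -59.7 kcal/mol.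

How do the atoms of the forming ring compare at the two transition states? Start at the diazo carbon: the charge on C3 at the transition state of the substituted carbon at carbon path, -0.13 e, and that at the transition state of the substituted carbon at nitrogen path, -0.12 e, are about the same. Next comes the end nitrogen, with a charge of -0.12 e on N9 at the transition state of the substituted carbon at nitrogen path and a charge of -0.10 e on N9 at the transition state of the substituted carbon at carbon path. The isopropyl-bearing carbon shows a charge of -0.06 e on C4 at the transition state of the substituted carbon at nitrogen path and a charge of -0.07 e on C4 at the transition state of the substituted carbon at carbon path. The other alkyne carbon shows a charge of -0.27 e on C7 at the transition state of the substituted carbon at nitrogen path and a charge of -0.27 e on C7 at the transition state of the substituted carbon at carbon path.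

One last comparison comes from the method used for the geometries: the barrier in electronic energy above the separated molecules at B3LYP-D3(BJ)/def2-SVP in the gas phase on the substituted carbon at carbon path, 13.2 kcal/mol, is higher than that on the substituted carbon at nitrogen path, 11.3 kcal/mol.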